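`[CH2:10]=[CH2:8].O=[N+]([O-])c1cccc([C:1](=[O:9])[O:6][OH:2])c1>>[CH2:10]1[CH2:8][O:2]1.O=[N+]([O-])c1cccc([C:1]([OH:9])=[O:6])c1`

`CO[CH:8]=[CH2:10].O=[N+]([O-])c1cccc([C:1](=[O:9])[O:6][OH:2])c1>>CO[C@@H:8]1[CH2:10][O:2]1.O=[N+]([O-])c1cccc([C:1]([OH:9])=[O:6])c1`

Taken from left to right as drawn, each of the two reactions is an epoxidation of an alkene by a peracid (the Prilezhaev reaction).

The single change between the two reactions is the group on C8: the hydrogen member has a hydrogen atom there, the methoxy member a methoxy group. On the left-hand side of each stand an alkene, with C10 and C8 joined by a double bond, and a peracid. The peracid is a benzene ring with a nitro group and a side chain in which C1 bears O9 by a double bond and O6 by a single bond, O6 is bonded to O2, and O2 carries H2. On the right-hand side stand an epoxide and a carboxylic acid. The epoxide is a three-membered ring of C10, C8 and O2; the acid has the former H2 on O9. The right-hand side has three bonds that are absent on the left-hand side: C10-O2, C8-O2 and H2-O9. Two bonds of the left-hand side are gone: O2-H2 and O2-O6. C10-C8 drops to a single bond, C1-O9 drops to a single bond, and O6-C1 rises to a double bond. In the methoxy member the oxygen of the methoxy group is bonded directly to C8 on both sides: on the left-hand side to a carbon of the alkene, on the right-hand side to a ring carbon of the epoxide, next to O2 and C10.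

Both reaction energies are defined alike: the difference between the separate, relaxed molecules of the two sides, with the left-hand side subtracted; the reaction energies compared are electronic ones, for the gas phase; lower means more negative or less positive, and a lower member is named only where the two differ by more than 1.0 kcal/mol; the structures of reactants and products were optimised once, at B3LYP-D3(BJ)/def2-SVP, and both levels use them. The reaction energies at M06-2X/def2-TZVP are -53.7 kcal/mol (the hydrogen member) and -53.8 kcal/mol (the methoxy member); with a difference of 0.1 kcal/mol no lower member is named. The hydrogen member has a reaction energy of -49.5 kcal/mol at ωB97M-V/def2-TZVP, the methoxy member one of -50.8 kcal/mol; the two differ by 1.3 kcal/mol, with the methoxy member the lower. The methoxy member's reaction energy less the hydrogen member's equals the energy of an exchange on paper, in which the methoxy member's reaction runs forwards and the hydrogen member's backwards. From M06-2X/def2-TZVP to ωB97M-V/def2-TZVP, +4.2 kcal/mol is the shift of the hydrogen member's reaction energy and +3.0 kcal/mol that of the methoxy member's: the difference goes from -0.1 kcal/mol to -1.3 kcal/mol, a change of 1.2 kcal/mol. For 756 counted pairs from 492 reactions of the class, signs aside, the median is 3.1 kcal/mol for a reaction energy's shift and 0.2 kcal/mol for a difference's change, and 0.4 kcal/mol bounds the change in eight pairs out of ten; a lower member is named at M06-2X/def2-TZVP in 420 pairs; at ωB97M-V/def2-TZVP that member stays lower in 391, gives way in none, and the call is too close in 29; the pairs counted for the class include this pair. On a further pair from this class, the difference at M06-2X/def2-TZVP serves as the estimate at ωB97M-V/def2-TZVP, to within 0.4 kcal/mol eight times out of ten; of the 420 ranked pairs the ranking survives in 391; one reaction energy alone shifts by 3.1 kcal/mol in the median, at least double the 0.2 kcal/mol of a difference; agreement between the two settings is counted; the accuracy of either level is a separate matter. This pair: a change of 1.2 kcal/mol in the difference, outside the 0.4 kcal/mol that covers eight pairs in ten; no ranking can be given at M06-2X/def2-TZVP; at ωB97M-V/def2-TZVP the methoxy member is the lower.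

How often such an estimate holds was counted on some computed cases of the class; for further cases it may hold less often.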